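Which bonds have to be made and which change their order in `Clc1ccc([C:8]#[N+:1][S-:2])cc1.CO[CH:9]=[CH2:3]>>CO[C@@H:9]1[S:2][N:1]=[C:8](c2ccc(Cl)cc2)[CH2:3]1`, and what does each reacting atom bear as drawn?

The step drawn here, read from left to right, is a 1,3-dipolar cycloaddition of a nitrile sulfide to an alkene.

Two bonds have to be made: C8-C3 forms and S2-C9 forms. Two further bonds stay in place with a change of order: C8-N1 drops from a triple to a double bond, and C3-C9 drops to a single bond. No bond is drawn as breaking.

The nitrile sulfide `[S-:2][N+:1]#[C:8]c1ccc(Cl)cc1` is an open chain of three atoms, C8, N1 and S2. C8 is triply bonded to N1, and N1 is singly bonded to S2. N1 carries a formal positive charge and S2 a formal negative charge, and the molecule is neutral overall. C8 bears a phenyl ring with a chlorine at the para position. None of the three chain atoms bears hydrogen.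

The alkene `[CH2:3]=[CH:9]OC` is methyl vinyl ether. Its double bond joins C9 and C3. C9 carries a methoxy group, bonded through oxygen, and one hydrogen. C3 is the methylene end, with two hydrogens and no other group.

As drawn, the two ends of the chain meet the two alkene carbons in one particular way: C8, the carbon with the aryl ring, bonds to the methylene end C3, and S2 bonds to C9, the carbon with the methoxy group. N1 forms no new bond.

The product `CO[C@H:9]1[CH2:3][C:8](c2ccc(Cl)cc2)=[N:1][S:2]1` is a five-membered ring of S2, N1, C8, C3 and C9, and both formal charges are gone. C8 now bears the chlorophenyl ring, C3 and a double bond to N1. S2 bears N1 and C9. C3 is a methylene group between C8 and C9. C9 bears the methoxy group, one hydrogen, S2 and C3, and it is a stereocentre, drawn as one enantiomer.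

Both barriers count from the separated molecules, at B3LYP-D3(BJ)/def2-SVP, with geometries and harmonic frequencies of that level, as ideal gases at 298.15 K and 1 atm each; in this class two molecules meet at the saddle point. The Gibbs free energy of activation is the electronic barrier plus the changes in zero-point energy and thermal enthalpy, plus the entropy term, which is minus the temperature times the change in entropy. A correction of +12.1 kcal/mol leads from 3.6 kcal/mol in electronic energy to 15.7 kcal/mol in free energy. The entropy term alone comes to +11.8 kcal/mol: at the saddle point two molecules move as one unit, and free motion has turned into vibration. Four in five of 491 counted reactions of the class show a correction from +12.2 kcal/mol to +14.8 kcal/mol, median +13.3 kcal/mol; here it lies under that range. For a further reaction of the class: its electronic barrier plus 13.3 kcal/mol, margin 1.5 kcal/mol: enough in at least four of five counted reactions. This reaction's own sum, 16.9 kcal/mol, misses the computed 15.7 kcal/mol by 1.2 kcal/mol: inside the margin; the margin is the longer of that range's two sides from the median, so a reaction beyond the end nearer the median can still lie inside it.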